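Which bonds are made and broken in the step `CCO[C@@H:4](C)[C:7](=O)[N:5]=[N+:9]=[N-:3]>>CCO[C@@H:4](C)[N:5]=[C:7]=O.[N:9]#[N:3]`, and which molecules stand on each side? C4-N5 forms, while C4-C7 and N5-N9 break. As drawn, from left to right, this step is a Curtius rearrangement. The reactant is an acyl azide: C7 carries the carbonyl oxygen and is bonded to C4 on one side and to N5 of the azide chain on the other. That chain runs N5, N9, N3, with double bonds drawn along it, a formal positive charge on N9 and a formal negative charge on N3. C4 is a stereocentre bearing an ethoxy group, a methyl group and a hydrogen. The product side holds two molecules. One is an isocyanate, in which N5 is bonded to C4 and C7-N5 rises to a double bond, with C7 doubly bonded to its oxygen as well. The other is dinitrogen, made of N9 and N3 alone, with N9-N3 drawn as a triple bond and neither atom carrying a formal charge. At the stereocentre C4, the drawing puts N5 in the place that C7 holds in the reactant. The geometries come from B3LYP-D3(BJ)/def2-SVP and stay the same at both levels; reaction energies are differences between the separate, relaxed molecules of the two sides; the energies are electronic, in the gas phase. The reaction energy of this step is -52.8 kcal/mol at B3LYP/def2-SVP, -49.6 kcal/mol at B3LYP-D3(BJ)/def2-SVP; the shift is +3.2 kcal/mol. Within the class, over 224 counted steps, the shift has a median of +3.2 kcal/mol, eight of ten from +2.4 kcal/mol to +3.8 kcal/mol; this step, one of those counted, lies inside that span. With a further step of this class in hand, add 3.2 kcal/mol to the value at B3LYP/def2-SVP, and the result estimates that step's reaction energy at B3LYP-D3(BJ)/def2-SVP, usually to within 0.8 kcal/mol, that span's farthest reach from its median; such a margin covers the move from one level to the other and says nothing of the error left at the second. On this step -52.8 kcal/mol plus 3.2 kcal/mol gives -49.6 kcal/mol, which is the value computed at B3LYP-D3(BJ)/def2-SVP to the tenth.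

How often such an estimate holds was counted on some computed cases of the class; for further cases it may hold less often.

On the same geometries the more reliable ωB97M-V/def2-TZVP gives this step a reaction energy of -58.9 kcal/mol.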